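In the ethyl member, `CCc1cc[c:5]([O:9]/[C:1](=[N:2]/C)C(F)(F)F)cc1`, and in the nitro member, `C/[N:2]=[C:1](/[O:9][c:5]1ccc([N+](=O)[O-])cc1)C(F)(F)F`, C1 carries a trifluoromethyl group and is double-bonded to N2, N2 carries a methyl group, and O9 links C1 to the ring carbon C5. The ring migrates from O9 to N2: C5-N2 forms and C5-O9 breaks, while O9-C1 rises to a double bond and C1-N2 drops to a single bond. The step as drawn for the ethyl member is `CCc1cc[c:5]([O:9]/[C:1](C(F)(F)F)=[N:2]/C)cc1>>CCc1cc[c:5]([N:2](C)[C:1](C(F)(F)F)=[O:9])cc1`. The one difference stands on the ring, para to C5: an ethyl group in one member, a nitro group in the other. It sits on no reacting atom and next to none.

What should a group in that position do to the barrier? The forecaster pictured N2 adding to C5 with negative charge building up on the ring. It reasoned that a nitro group para to C5 would spread this charge onto its own oxygens. It thought that an ethyl group would slightly disfavour the same charge. It argued that the nitro group would also make the aryloxy fragment a better leaving group, but it was mistaken to treat that fragment as the leaving group: O9 leaves the ring and stays on C1. The forecaster expected the nitro member to have the lower barrier. It expected a definite gap between the two, and it guessed a figure for it.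

Unless something else is named, an energy here is an electronic energy at ωB97M-V/def2-TZVP on geometries from B3LYP-D3(BJ)/def2-SVP in the gas phase, and a barrier is counted from the reactant at its lowest located minimum. On the direction of the effect, the blind forecast that the nitro member would have the lower barrier holds: the barrier in electronic energy above the reactant at its lowest located minimum at ωB97M-V/def2-TZVP//B3LYP-D3(BJ)/def2-SVP in the gas phase for the nitro member, 39.7 kcal/mol, is lower than that for the ethyl member, 44.3 kcal/mol. The blind forecast of 8.0 kcal/mol for the gap by which the nitro member would lie below the other, both barriers taken in electronic energy above the reactant at its lowest located minimum at ωB97M-V/def2-TZVP//B3LYP-D3(BJ)/def2-SVP in the gas phase, came out 3.4 kcal/mol too large. In the calculation, the barrier in electronic energy above the reactant at its lowest located minimum at ωB97M-V/def2-TZVP//B3LYP-D3(BJ)/def2-SVP in the gas phase of the ethyl member lies 4.6 kcal/mol above that of the nitro member.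

What differs at the transition state? The substituent stands across the ring from C5, the carbon at which both bonds change. The distance to ask about now is C5-N2, the bond that forms. C5-N2 at the transition state of the nitro member, 1.82 Å, is shorter than that bond at the transition state of the ethyl member, 1.94 Å. Then comes the bond that breaks, C5-O9. C5-O9 at the transition state of the nitro member, 1.69 Å, is shorter than that bond at the transition state of the ethyl member, 1.82 Å.

How far has each bond come, and how evenly do the two change? Here, by bond order is meant the Wiberg bond order in the IAO basis, at B3LYP-D3(BJ)/def2-SVP. On that measure, the two members are about the same in the mean share of their change in bond order that the two forming and breaking bonds have made and the synchronicity, all at the transition state. Bond by bond, at the transition state of the ethyl member, C5-O9 and C5-N2 are about equally far along. Along the path as a whole, the transition state is central in both members.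

Where does the step end? Each member ends with the ring on N2 and O9 double-bonded to C1, as `CCc1ccc(N(C)C(=O)C(F)(F)F)cc1` and `CN(C(=O)C(F)(F)F)c1ccc([N+](=O)[O-])cc1`. Between the two sides of each step, the reaction energy in electronic energy between the separate, relaxed molecules of the two sides at ωB97M-V/def2-TZVP//B3LYP-D3(BJ)/def2-SVP in the gas phase for the ethyl member, -22.0 kcal/mol, is lower than that for the nitro member, -19.8 kcal/mol.

And the C5-N2 distance at the transition state: does it go along with the barrier here?

In this pair the lower barrier in electronic energy above the reactant at its lowest located minimum at ωB97M-V/def2-TZVP//B3LYP-D3(BJ)/def2-SVP in the gas phase goes with the shorter C5-N2 distance at the transition state.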